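`C/[C:7](=[CH:6]/[C:5](c1ccco1)=[O:2])[O:3][CH:4]=O`

How does the formyl group on O3 get across to O2 in this molecule, and what does the crossing cost?

Let us take it slowly, beginning with the bonds. The bond O2-C4 has to form and the bond O3-C4 has to break. Those are the two bonds made and broken, and C4 is the atom that changes partners. Here is the reaction as drawn, with labels on the reacting atoms: `C/[C:7](=[CH:6]/[C:5](c1ccco1)=[O:2])[O:3][CH:4]=O>>C[C:7](/[CH:6]=[C:5](/c1ccco1)[O:2][CH:4]=O)=[O:3]`.

Read the left side atom by atom. C7 carries a methyl group and O3, and a double bond joins it to C6. C6 is bonded to C5. C5 is a carbonyl carbon: its double bond goes to O2, and it also carries the furan ring. O3 holds C4, the formyl carbon, which has a hydrogen and a doubly bonded oxygen of its own.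

Now the right side. C4 is bonded to O2. O3 is a carbonyl oxygen on C7, and the methyl group stays on C7. C5 holds O2, the furan ring and a double bond to C6. Follow the double bonds along the chain from O2 to O3: on the left they join C5 to O2 and C6 to C7, and on the right they join C5 to C6 and C7 to O3.

Four further bonds therefore change their order. C5-C6 rises to a double bond, and C7-O3 rises to a double bond. O2-C5 drops to a single bond, and C6-C7 drops to a single bond.

As drawn, from left to right, this step is a 1,5-shift of an acyl group between the two oxygens of an enol ester of a 1,3-dicarbonyl compound.

That leaves three open questions. Where along the path does the transition state lie? Do O2-C4 and O3-C4 change together, or one after the other? And how high is the barrier?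

We need two conventions for the walk along the path. Energies are given in electronic energy at B3LYP-D3(BJ)/def2-SVP in the gas phase, unless something else is named, and a barrier is counted from the minimum at the reactant end of the path. The charges are IAO charges and the bond orders are of Wiberg's kind, in the IAO basis.

Look at C4 and its two oxygens, O2 and O3. 1% into the stretch of the path in which the bonds change, the electronic energy at B3LYP-D3(BJ)/def2-SVP in the gas phase stands at 1.5 kcal/mol above the minimum at the reactant end of the path; O2-C4 is 2.36 Å long (bond order 0.07), O3-C4 is 1.39 Å long (0.95).

Next, go to the top of the climb and look at the same two bonds. The transition state lies at 53% of the stretch of the path in which the bonds change, and judged by how far the bond changes have come, the transition state is central. 53% into the stretch of the path in which the bonds change, the electronic energy at B3LYP-D3(BJ)/def2-SVP in the gas phase stands at 10.8 kcal/mol above the minimum at the reactant end of the path; O2-C4 is 1.67 Å long (bond order 0.54), O3-C4 is 1.68 Å long (0.53).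

How do the two bonds compare there? O2-C4 and O3-C4 are about equally far along at the transition state. Each bond also has its own midpoint: O2-C4 is half changed at 51% of the stretch of the path in which the bonds change, and O3-C4 is half changed at 54% of that stretch. How many stages does the whole change take? The path runs in one stage.

How high is the barrier, then? The path has a barrier in electronic energy above the minimum at the reactant end of the path at B3LYP-D3(BJ)/def2-SVP in the gas phase that comes to 10.8 kcal/mol. Beside it stands a barrier in electronic energy above the minimum at the reactant end of the path at ωB97M-V/def2-TZVP//B3LYP-D3(BJ)/def2-SVP in the gas phase that comes to 12.1 kcal/mol.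

Where do the same two bonds around C4 stand beyond the saddle point? 74% into the stretch of the path in which the bonds change, the electronic energy at B3LYP-D3(BJ)/def2-SVP in the gas phase stands at 6.4 kcal/mol above the minimum at the reactant end of the path; O2-C4 is 1.46 Å long (bond order 0.82), O3-C4 is 2.00 Å long (0.22). At 74% of that stretch the path is not yet at its end: the energy there lies 6.2 kcal/mol above the minimum at the product end of the path. The calculation gives a 0.2 kcal/mol reaction energy in electronic energy between the minima at the two ends of the path at B3LYP-D3(BJ)/def2-SVP in the gas phase.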